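`c1ccc([C:1]2=[N:8][C@H:5](c3ccccc3)[CH2:6]2)cc1`

Two phenyl groups mark the reactant, which is a four-membered ring with one nitrogen atom. One phenyl group sits on C1, the ring carbon double-bonded to N8, and the other sits on C5, the ring carbon single-bonded to N8. C6 is a methylene carbon that bears no phenyl group. C1 and C5 stand opposite each other in the ring, each bonded to both N8 and C6. The reaction as drawn is `c1ccc([C:1]2=[N:8][C@H:5](c3ccccc3)[CH2:6]2)cc1>>c1ccc([C:1](/[N:8]=[CH:5]\c2ccccc2)=[CH2:6])cc1`. The step drawn here, read from left to right, is a four-electron ring opening of a 1-azetine. In the drawing, C6-C5 breaks, C6-C1 rises to a double bond, N8-C5 rises to a double bond, and C1-N8 drops to a single bond. On the right of the arrow the ring is gone: the chain runs C6, C1, N8, C5, with the phenyl groups still on C1 and C5. C6 is now a methylene end, and C5 carries one hydrogen atom. The carbon C6 is shared by the bond that breaks and by C6-C1; the carbon C5 is shared by the bond that breaks and by N8-C5. C1-N8 is the bond between the two double bonds of the chain. The drawing leaves open where along the path the ring bond gives way and how high the climb is.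

As a convention, the level is B3LYP-D3(BJ)/def2-SVP in the gas phase and the energies are given in electronic energy, unless something else is named; a barrier is counted from the minimum at the reactant end of the path. Likewise, by bond order is meant the Wiberg bond order in the IAO basis. Along the path the bonds change in one stage. Where does the transition state lie? The transition state lies at 43% of the stretch of the path in which the bonds change. Judged by how far the bond changes have come, the transition state is central. Where is C6-C5 half changed? C6-C5 is half changed at 44% of the stretch of the path in which the bonds change. In the calculation, the bond to look at around the saddle point is C6-C5: at 43% of the stretch of the path in which the bonds change the electronic energy at B3LYP-D3(BJ)/def2-SVP in the gas phase is 34.9 kcal/mol above the minimum at the reactant end of the path, with C6-C5 at 2.17 Å (bond order 0.52). How high is the climb to the saddle point? The calculation gives a barrier in electronic energy above the minimum at the reactant end of the path at B3LYP-D3(BJ)/def2-SVP in the gas phase that comes to 34.9 kcal/mol. Beside it stands a barrier in electronic energy above the minimum at the reactant end of the path at ωB97M-V/def2-TZVP//B3LYP-D3(BJ)/def2-SVP in the gas phase that comes to 39.6 kcal/mol. Next on the path, the bond to look at is C6-C5: at 95% of the stretch of the path in which the bonds change the electronic energy at B3LYP-D3(BJ)/def2-SVP in the gas phase is 11.4 kcal/mol above the minimum at the reactant end of the path, with C6-C5 at 2.62 Å (bond order 0.09). At 95% of that stretch the path is not yet at its end: the energy there lies 14.7 kcal/mol above the minimum at the product end of the path. The step has a -3.3 kcal/mol reaction energy in electronic energy between the minima at the two ends of the path at B3LYP-D3(BJ)/def2-SVP in the gas phase.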